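How far have the two new bonds come by the time this pair of molecules crosses the top of its climb? Let us put the reaction on the board: `Cl[C:1]#[N+:6][O-:7].c1coc([C:2]2=[CH:8]CCCC2)n1>>Cl[C:1]1=[N:6][O:7][C@H:8]2CCCC[C@@:2]12c1ncco1`. As drawn, from left to right, this step is a 1,3-dipolar cycloaddition of a nitrile oxide to an alkene. Partner A is `[O-:7][N+:6]#[C:1]Cl`, which bears C1, N6 and O7, and partner B is `[CH:8]1=[C:2](c2ncco2)CCCC1`, which bears C2 and C8.

Let us read the drawing slowly. In partner A, a chlorine stands on C1, C1 is triply bonded to N6, and N6 carries O7; the positive formal charge is on N6 and the negative one on O7. In partner B, a six-membered carbon ring contains the double bond C2-C8. C8 bears one hydrogen. C2 bears a five-membered ring with oxygen and nitrogen among its atoms, attached through the carbon that lies between those two.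

Two bonds form, C1-C2 and O7-C8, and a five-membered ring closes through C1, N6, O7, C8 and C2. On the right of the arrow, C2-C8 drops to a single bond, C1-N6 is drawn as a double bond, and C2 has four carbon neighbours.

Three things are open. How do the two new bonds compare at the saddle point? Which partner gives electrons? What does it cost to bend each partner into shape?

The calculation locates a saddle point with a single imaginary frequency of 392i cm-1. Does the path pause anywhere on the way? The path has a single stage. The optimised structure at the saddle point has lengths of 2.26 Å for C1-C2 and 2.32 Å for O7-C8 at the transition state. The ring of the product closes with C1-C2 at 1.53 Å at the product end of the path and O7-C8 at 1.45 Å.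

Now a second measure of the same question. Charges are IAO charges and bond orders are Wiberg bond orders in the IAO basis, at B3LYP-D3(BJ)/def2-SVP. The bond order of C1-C2 at the transition state, 0.25, and that of O7-C8, 0.23, are about the same. The multiple bonds of the two partners show a C2-C8 bond order of 1.52 at the transition state and a C1-N6 bond order of 2.04. The two forming bonds have made 26% of their change in bond order on average, and this is an early transition state.

Now the electrons. Partner B has given up 0.07 e of charge at the transition state, and partner A has taken up 0.07 e of charge at the transition state. Turning to the frontier orbitals, the gap from the HOMO of partner A to the LUMO of partner B at B3LYP-D3(BJ)/def2-SVP, 6.2 eV, is larger than the gap from the HOMO of partner B to the LUMO of partner A at B3LYP-D3(BJ)/def2-SVP, 5.7 eV.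

Now energies enter. The setting, unless another is named: free energy (harmonic, 1 M), ωB97M-V/def2-TZVP//B3LYP-D3(BJ)/def2-SVP, the gas phase, with a barrier measured from the complex of the two partners. What does bending each partner into its saddle-point shape cost? The electronic distortion energy of partner B at B3LYP-D3(BJ)/def2-SVP in the gas phase, 5.3 kcal/mol, is smaller than that of partner A, 17.3 kcal/mol. With the interaction between the two bent partners included, the 17.3 kcal/mol of electronic energy to distort partner A, the 5.3 kcal/mol of electronic energy to distort partner B and the electronic interaction energy of -17.3 kcal/mol between them add up to the barrier of 5.3 kcal/mol in electronic energy above the separated molecules at B3LYP-D3(BJ)/def2-SVP in the gas phase.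

How high, then, is the step on the scale we fixed? The calculation gives a 21.0 kcal/mol barrier at ωB97M-V/def2-TZVP//B3LYP-D3(BJ)/def2-SVP in the gas phase, in free energy (harmonic, 1 M), above the complex of the two partners. And where does the step end? The path ends with a -40.8 kcal/mol reaction energy at ωB97M-V/def2-TZVP//B3LYP-D3(BJ)/def2-SVP in the gas phase, in free energy (harmonic, 1 M), between the minima at the two ends of the path.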